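How high is the barrier when one aryl ring turns past the other in this molecule? We put the drawing on the board and read it before we touch any energy. Here is the structure: `[cH:7]1n(c2cc(C(=O)NS(=O)(C)=O)c[cH:9][c:4]2[c:3]1-[c:10]1[c:8]([F:1])c(cc[cH:5]1)F)C`. We see an indole with a methyl group on its ring nitrogen and, on its benzene ring, a carbonyl that carries a methanesulfonyl amide. At C3 of the five-membered ring sits a phenyl ring with a pair of neighbouring fluorines, joined through C10-C3. OrbMol v2 (a neural network potential) supplied the energies and coordinates. The start and the end are drawn alike, with no bond made or broken, and the amide arm sits on the far side of the benzene ring, away from the turning phenyl. We take the single bond C10-C3 as our axis and let the phenyl ring swing about it. The step is a biaryl-type turn through the plane. We write the four flanking atoms on the board. Around C10-C3, C5 bears a hydrogen, C8 bears a fluorine, C7 bears a hydrogen and C4 belongs to a fused ring. Going through the plane brings C8 past C7 and C5 past C4.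

The drawing leaves several things open. How far from the plane do the rings rest at the two ends of the path? How near do the passing atoms come? Does the angle on the C5 side open as they pass, and does the axis itself give? Do the two ends sit level?

We take the shape first. The twist of one ring against the other is about 35° in the first minimum, 0° at the saddle and about 35° in the second minimum. At the saddle point the dihedral angle C8-C10-C3-C4 comes to 180°. Now the contacts. At the saddle point, where C8 meets C7, F1···H7 is down to 2.14 Å. Where C5 passes C4, the nearest approach is H5···H9 at 1.83 Å. The potential imitates ωB97M-V with def2-TZVPD. Back to the skeleton. The angle C5-C10-C3 runs from 121° in the first minimum to 123° at the saddle and to 122° in the second minimum. C10-C3 is 1.47 Å at all three points. Then we turn to the energies. The scale is gas-phase electronic energy, from the starting minimum. The turn costs a climb of 2.3 kcal/mol to the saddle point. The path started from a single starting conformer. We now compare the two ends. End minus start comes to 0.1 kcal/mol, and the two count as level. That leaves the other way round. The passage with C8 facing C4 was not computed.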